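The ring in which the bonds change has six atoms at the saddle point, and the reaction as drawn shows which six: `O=[N+]([O-])c1cccc([C:7]([S:1][CH2:9][CH:5]=[CH2:2])=[CH2:4])c1>>O=[N+]([O-])c1cccc([C:7](=[S:1])[CH2:4][CH2:2][CH:5]=[CH2:9])c1`. In the reactant, S1 is joined to C7 and to C9. C7 also carries the aryl ring with its nitro group and is doubly bonded to the methylene carbon C4, while the three-carbon chain runs from C9 through C5 to C2, with C5 and C2 doubly bonded. Reading the two sides of the reaction against each other, C4-C2 forms and S1-C9 breaks. The remaining bonds of the ring shift to match: C7-S1 rises to a double bond, C4-C7 drops to a single bond, C9-C5 rises to a double bond, and C5-C2 drops to a single bond. As drawn, from left to right, this step is a Claisen-type [3,3]-sigmatropic rearrangement of an allyl vinyl or allyl aryl ether, sulfide or amine.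

The saddle point and the minima on both sides were optimised at B3LYP-D3(BJ)/def2-SVP, and each other level discussed here is a single point on those geometries. Two questions are open. How high is the barrier for this reorganisation, and how far does that number differ from one level to the next? The discussion covers this saddle point and these three levels alone. Energies are given in electronic energy at B3LYP-D3(BJ)/def2-SVP in the gas phase and a barrier is counted from the reactant at its lowest located minimum, unless something else is named.

For the step as drawn, the calculation gives an 18.4 kcal/mol barrier above the reactant at its lowest located minimum, in electronic energy at B3LYP-D3(BJ)/def2-SVP in the gas phase. The two ends of the step are separated by a reaction energy that comes to -4.7 kcal/mol between the reactant and the product, each at its lowest located minimum, in electronic energy at B3LYP-D3(BJ)/def2-SVP in the gas phase.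

A first set of single points on these geometries gives a 21.1 kcal/mol barrier above the reactant at its lowest located minimum, in electronic energy at M06-2X/6-31G(d)//B3LYP-D3(BJ)/def2-SVP in the gas phase. Going from B3LYP-D3(BJ)/def2-SVP to M06-2X/6-31G(d)//B3LYP-D3(BJ)/def2-SVP, in electronic energy in the gas phase, raises the barrier, counted from the reactant at its lowest located minimum, by 2.7 kcal/mol. For the reactant and product, the same single points yield a reaction energy that comes to -4.5 kcal/mol between the reactant and the product, each at its lowest located minimum, in electronic energy at M06-2X/6-31G(d)//B3LYP-D3(BJ)/def2-SVP in the gas phase.

The remaining set of single points, again on the same optimised structures, yields for the two ends of the step a reaction energy that comes to -2.5 kcal/mol between the reactant and the product, each at its lowest located minimum, in electronic energy at PBE0-D3(BJ)/def2-TZVP//B3LYP-D3(BJ)/def2-SVP in the gas phase. At the saddle point, these single points give a 20.2 kcal/mol barrier above the reactant at its lowest located minimum, in electronic energy at PBE0-D3(BJ)/def2-TZVP//B3LYP-D3(BJ)/def2-SVP in the gas phase. Going from B3LYP-D3(BJ)/def2-SVP to PBE0-D3(BJ)/def2-TZVP//B3LYP-D3(BJ)/def2-SVP, in electronic energy in the gas phase, raises the barrier, counted from the reactant at its lowest located minimum, by 1.8 kcal/mol.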